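`O=[S@:6](c1ccccc1)[O:7][CH2:5][C:3]#[C:2]c1c(F)c(F)c(F)c(F)c1F`

Start with a ring of five atoms, S6, O7, C5, C3 and C2: at the saddle point of this reaction, `O=[S@:6](c1ccccc1)[O:7][CH2:5][C:3]#[C:2]c1c(F)c(F)c(F)c(F)c1F>>O=[S@:6](c1ccccc1)(=[O:7])[C:2](c1c(F)c(F)c(F)c(F)c1F)=[C:3]=[CH2:5]`, these are the reacting atoms and the ring in which the bonds change.

As drawn, from left to right, this step is a [2,3] rearrangement of a propargyl sulfinate to an allenyl sulfone.

What can you read off the two structures? On the left, S6 carries the phenyl group, a doubly bonded oxygen and O7, and O7 is joined to the methylene carbon C5. C5 stands on C3, and C3 is triply bonded to C2, which bears the pentafluorophenyl group. On the right, S6 is joined to C2. So C2-S6 is a new bond, and C5-O7 breaks. O7-S6 rises to a double bond, and so does C3-C5. C2-C3 is drawn triple on the left and double on the right.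

Where do the structures of the calculation come from? The saddle point and the minima on both sides were optimised at B3LYP-D3(BJ)/def2-SVP, and every other level here is a single point on those structures. Two questions are open. How high is the barrier at each level? And how large is the shift from the geometry's own level to each of the others?

The level is B3LYP-D3(BJ)/def2-SVP in the gas phase and the energies are given in electronic energy, unless something else is named; a barrier is counted from the reactant at its lowest located minimum.

You begin at the geometry's own level, with a barrier of 32.8 kcal/mol at B3LYP-D3(BJ)/def2-SVP in the gas phase, in electronic energy, above the reactant at its lowest located minimum. Now keep the basis set and change the functional, and you have a barrier of 28.6 kcal/mol at PBE0-D3(BJ)/def2-SVP//B3LYP-D3(BJ)/def2-SVP in the gas phase, in electronic energy, above the reactant at its lowest located minimum. Keep that functional and change the basis set, and the step shows a barrier of 22.0 kcal/mol at PBE0-D3(BJ)/def2-TZVP//B3LYP-D3(BJ)/def2-SVP in the gas phase, in electronic energy, above the reactant at its lowest located minimum. Change the functional once again on that basis set, and you arrive at a barrier of 26.9 kcal/mol at ωB97X-D/def2-TZVP//B3LYP-D3(BJ)/def2-SVP in the gas phase, in electronic energy, above the reactant at its lowest located minimum.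

What about the two ends of the step? Here the geometry's own level has a reaction energy of 0.3 kcal/mol at B3LYP-D3(BJ)/def2-SVP in the gas phase, in electronic energy, between the reactant and the product, each at its lowest located minimum. Next, in the same order, comes a reaction energy of -3.0 kcal/mol at PBE0-D3(BJ)/def2-SVP//B3LYP-D3(BJ)/def2-SVP in the gas phase, in electronic energy, between the reactant and the product, each at its lowest located minimum. Then you read a reaction energy of -15.0 kcal/mol at PBE0-D3(BJ)/def2-TZVP//B3LYP-D3(BJ)/def2-SVP in the gas phase, in electronic energy, between the reactant and the product, each at its lowest located minimum. The fourth entry is a reaction energy of -13.6 kcal/mol at ωB97X-D/def2-TZVP//B3LYP-D3(BJ)/def2-SVP in the gas phase, in electronic energy, between the reactant and the product, each at its lowest located minimum.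

Now back to the saddle point, and to the shifts, level by level in the same order. Going from B3LYP-D3(BJ)/def2-SVP to PBE0-D3(BJ)/def2-SVP//B3LYP-D3(BJ)/def2-SVP, in electronic energy in the gas phase, lowers the barrier, counted from the reactant at its lowest located minimum, by 4.2 kcal/mol. Next, going from B3LYP-D3(BJ)/def2-SVP to PBE0-D3(BJ)/def2-TZVP//B3LYP-D3(BJ)/def2-SVP, in electronic energy in the gas phase, lowers the barrier, counted from the reactant at its lowest located minimum, by 10.8 kcal/mol. And going from B3LYP-D3(BJ)/def2-SVP to ωB97X-D/def2-TZVP//B3LYP-D3(BJ)/def2-SVP, in electronic energy in the gas phase, lowers the barrier, counted from the reactant at its lowest located minimum, by 5.9 kcal/mol.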